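`[Pd:6](<-[C:2]1N(C=CN1C(C)C)C(C)C)([C@@H:1]([CH2:4]c1cccc(c1-c1nc(sc1)Nc1ccc(cc1)S(=O)(=O)C)Cl)C(=O)OC)[Br:3]`

Next to Pd6 in this catalytic step sit an alkyl chain with a methyl ester on C1 and, on C4, an aryl ring that carries a chloride and a thiazole: `[Pd:6](<-[C:2]1N(C=CN1C(C)C)C(C)C)([C@@H:1]([CH2:4]c1cccc(c1-c1nc(sc1)Nc1ccc(cc1)S(=O)(=O)C)Cl)C(=O)OC)[Br:3]>>[PdH:6]<-1(<-[C:2]2N(C(C)C)C=CN2C(C)C)(<-[CH:4](c2c(c(ccc2)Cl)-c2csc(n2)Nc2ccc(S(=O)(C)=O)cc2)=[CH:1]1C(=O)OC)[Br:3]`

At the start Pd6 carries a diisopropyl imidazolylidene carbene and bromide. The neural network potential OrbMol v2 gave both energies and geometries. Arrows in the drawing mark atoms through which ligands lend electrons to the metal, and arrows from neighbouring carbons stand for one side-on hold. It is not drawn, but at the start H4 and C4 are already held by Pd6, an agostic contact. What happens here is the loss of a beta hydrogen from a palladium alkyl to the metal. As drawn, Pd6-H4 forms, and C4-H4 breaks; C4 joins Pd6 as part of the bound alkene. The bound alkene ends with its two groups on one side of the double bond. At the start C1 stands across Pd6 from C2, at the end the former H4 from Br3, and no rearranged form was examined.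

A blind forecast came first, made from the structures, the kind of step and a remark on the starting form, with no number in hand. The forecaster reasoned that the start was already primed by the agostic contact, so little reorganisation was needed and most of the cost lay in stretching an already weakened bond. C1 sat opposite the strongly donating carbene, which made Pd6-C1 long and labile, and the ester gave this alkyl an enolate-like cast that slightly reduced the hydridic character of the neighbouring bond yet stabilised the forming alkene. In the product the forecaster liked H4 opposite bromide, a strong hydride donor facing a weak one, and the alkene opposite the carbene, where back-donation into its electron-poor double bond promised a firm hold. The aryl group on C4 was judged to help through conjugation, although its ortho thiazole twisted it and limited the gain, while the isopropyl groups added modest strain as the alkene turned into the coordination plane. The forecaster therefore pictured a small, nearly flat hydride shift ending slightly uphill, with a strong carbon-hydrogen bond and a carbon-metal sigma bond traded for a metal hydride and a well-held alkene. The top was taken to be fairly late for the hydrogen, with Pd6-H4 already near a hydride length and C4-H4 well stretched.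

Now the calculation. OrbMol v2 aims to copy ωB97M-V/def2-TZVPD; a small network taught at that level on similar steps corrected its electronic energies. The electronic energies contain no zero-point energy, while a hydrogen moves in this step. Gas-phase electronic energy is meant, counted from the first minimum. The path passes through a saddle point 4.2 kcal/mol above the start. One starting conformer stands behind the barrier. On the barrier the forecaster named 5.0 kcal/mol, which is 0.8 kcal/mol too high. The second minimum sits 2.1 kcal/mol above the first. On end minus start the forecaster named 2.0 kcal/mol, which is 0.1 kcal/mol too low. One barrier of the step, forward or back, is near the error of the method.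

The bonds tell the rest. C4-H4 runs from 1.20 Å at the outset to 1.70 Å at the top. On C4-H4 at the saddle the forecaster gave 1.45 Å, which is 0.25 Å too short. At the top Pd6-H4 is 1.55 Å, at the finish 1.54 Å. The guess for Pd6-H4 in the transition state, 1.60 Å, was 0.05 Å too long. At the outset Pd6-C4 is 2.28 Å, at the top 2.21 Å. Pd6-C1 passes from 2.03 Å at the outset to 2.12 Å at the top and to 2.20 Å at the finish. C1-C4 is 1.49 Å at the outset, 1.41 Å at the top and 1.37 Å at the finish. At the outset Pd6-C2 is 2.08 Å, at the top 2.04 Å, at the finish 2.00 Å. At the outset Pd6-Br3 is 2.44 Å, at the top 2.50 Å, at the finish 2.54 Å.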